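`O=[c:2]1[o:6][n:1][c:4](-[c:7]2ccccc2Cc2ccccc2)[o:5]1>>O=[C:2]=[O:6].c1ccc(Cc2cccc[c:7]2[N:1]=[C:4]=[O:5])cc1`

`O=[c:2]1[o:6][n:1][c:4](-[c:7]2ccccc2OC(F)(F)F)[o:5]1>>O=[C:2]=[O:6].FC(F)(F)Oc1cccc[c:7]1[N:1]=[C:4]=[O:5]`

The two reactions drawn here belong to one class: read from left to right, each is a loss of carbon dioxide from a dioxazolone to an isocyanate (the Lossen type).

The single change between the two structures is one group on the benzene ring: the benzyl member carries a benzyl group, a methylene carbon joined to a phenyl ring, and the trifluoromethoxy member carries a trifluoromethoxy group, an oxygen joined to a carbon with three fluorines. Each reactant is a five-membered dioxazolone ring with an aryl substituent. Around the ring run C2, O6, N1, C4 and O5; C2 bears the exocyclic carbonyl oxygen, and N1 is double-bonded to C4. C4 bears the aryl ring through its carbon C7. In both reactions the same bonds change. C7-N1 forms, so the aryl ring passes from carbon to nitrogen. C7-C4 breaks. N1-O6 breaks and C2-O5 breaks, which opens the ring at two places. C4-O5 rises to a double bond, and O6-C2 rises to a double bond. The changed group stands on the ring carbon next to C7, an atom that gains one bond and loses another; none of the group's own atoms carries a label. The products are carbon dioxide, made up of C2, O6 and the carbonyl oxygen, and an aryl isocyanate, in which C7 is bonded to N1, N1 to C4 and C4 to O5. The group keeps its place beside C7 on that ring.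

The numbers compared are barriers at B3LYP-D3(BJ)/def2-SVP in the gas phase; both members' barriers are counted from the reactant at its lowest located minimum; one set of geometries, from B3LYP-D3(BJ)/def2-SVP, serves both kinds of energy, and the harmonic frequencies come from there too; two barriers that lie 1.0 kcal/mol or less apart count as too close to call; the free energies are for 298.15 K, each molecule taken as an ideal gas at 1 atm.

The benzyl member's barrier stands at 38.3 kcal/mol and the trifluoromethoxy member's at 40.1 kcal/mol in electronic energy; the gap is 1.8 kcal/mol, and the lower barrier is the benzyl member's.

In free energy, the benzyl member has a barrier of 34.9 kcal/mol and the trifluoromethoxy member one of 35.7 kcal/mol, a gap of 0.8 kcal/mol: too close to call.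

With the change of the kind of energy the benzyl member's barrier moves by -3.4 kcal/mol and the trifluoromethoxy member's by -4.4 kcal/mol; with its sign, as the trifluoromethoxy member's barrier less the benzyl member's, the gap reads +1.8 kcal/mol and then +0.8 kcal/mol: a move of 1.0 kcal/mol.

For the 269 pairs counted in this class, which 190 reactions make up, a single barrier moves by a median of 4.3 kcal/mol, the gap of a pair by a median of 0.2 kcal/mol, signs left aside; eight of ten gaps keep within 0.5 kcal/mol; where the gap is called in electronic energy, in 63 pairs, the order holds in free energy in 36, turns in none and is too close to call in 27; this pair is among those counted.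

When a further pair of the class is taken up, the gap in free energy is usually found within 0.5 kcal/mol of the gap in electronic energy; a single barrier is another matter: its median move, 4.3 kcal/mol, is at least twice the gap's, 0.2 kcal/mol; the 0.5 kcal/mol comes from the spread of the gaps' moves and holds nothing of the error of the harmonic treatment.

This pair's own move of the gap, 1.0 kcal/mol, lies beyond the 0.5 kcal/mol of eight in ten; the benzyl member has the lower barrier in electronic energy; in free energy the two are too close to call.

How often such an estimate holds was counted on some computed cases of the class; for further cases it may hold less often.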